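In `COC(=O)[c:9]1c(=O)o[cH:6][cH:8][cH:5]1.C1CC1[CH:1]=[CH2:7]>>COC(=O)[C@@:9]12C(=O)O[C@@H:6]([CH:8]=[CH:5]1)[C@H:1](C1CC1)[CH2:7]2`, with C9-C7 and C6-C1 to be made and no bond to be broken, what barrier does this step carry, where does it stand among its like, and what does that say for a next step of the class?

The step drawn here, read from left to right, is a Diels-Alder reaction of a 2-pyrone with an alkene.

The pyrone is a six-membered lactone ring. Its four carbons C9, C5, C8 and C6 form the reacting chain, read with double bonds at C9-C5 and C8-C6 and a single bond at C5-C8. C9 stands next to the ring carbonyl carbon and bears the methyl ester group. C6 stands next to the ring oxygen and bears one hydrogen. C5 and C8 each bear one hydrogen.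

The alkene has a methylene end, C7, and a second carbon, C1, which bears one hydrogen and the cyclopropyl group. C7 joins C9, and C1 joins C6. C7-C1 drops to a single bond, as do C9-C5 and C8-C6, and C5-C8 rises to a double bond.

New in the product is a six-membered carbocycle made of C9, C7, C1, C6, C8 and C5, with the lactone carbonyl carbon and the ring oxygen bridging C9 and C6. C9 is now a quaternary carbon that bears the ester group, the lactone carbonyl carbon, C5 and C7. C6 bears hydrogen, the ring oxygen, C8 and C1. C1 bears hydrogen, the cyclopropyl group, C6 and C7, and C7 is a methylene group between C1 and C9.

Geometries from B3LYP-D3(BJ)/def2-SVP; on them electronic energies in the gas phase, barriers from the separated molecules.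

The barrier of this step: 19.8 kcal/mol at M06-2X/def2-TZVP; 19.7 kcal/mol at ωB97M-V/def2-TZVP; the move, -0.1 kcal/mol.

Of its class 180 steps are computed alike: for them that move has a median of +0.1 kcal/mol, and eight of ten lie between -0.3 kcal/mol and +0.4 kcal/mol: this step lies inside that span.

In the median the class hardly moves, by +0.1 kcal/mol: what matters is the allowance; what carries over to a next step computed alike is the barrier at M06-2X/def2-TZVP plus the class's median, with an allowance of 0.4 kcal/mol, as an estimate of the barrier at ωB97M-V/def2-TZVP: of the steps counted, eight of ten or more bear that out.

Left as it stands, this step's 19.8 kcal/mol at M06-2X/def2-TZVP lies 0.1 kcal/mol from its barrier at ωB97M-V/def2-TZVP; with the median added the sum reads 19.9 kcal/mol and misses by 0.2 kcal/mol: within the allowance; on this step the median added makes the miss larger, not smaller.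

This step is one of the 180 steps counted.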